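Begin at the reactant end of the path, before any bond has started to change. What do you have in front of you? Take the whole step, with its reacting atoms labelled: `N#Cc1cccc(-c2cc[c:3]([N+:1]#[C-:9])cc2)c1>>N#Cc1cccc(-c2cc[c:3]([C:9]#[N:1])cc2)c1`. As drawn, from left to right, this step is a rearrangement of an isocyanide to a nitrile.

Look at the left-hand side, `[C-:9]#[N+:1][c:3]1ccc(-c2cccc(C#N)c2)cc1`. You see two benzene rings joined by one carbon-carbon single bond. One ring bears a cyano group, meta to that link. The other ring bears an isocyano group, para to that link, and the ring carbon that holds it is C3.

What sits on C3? N1 sits there, with a formal positive charge. N1 is triple-bonded to C9, which has a formal negative charge and no further neighbour. Read the chain outward from the ring and you meet C3, then N1, then C9. And what stands next to C3? On each side you find a ring carbon with one hydrogen and no substituent. Where is the cyano group? It stands on the other ring, and it carries no label in this step.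

Now go to the right-hand side, `[N:1]#[C:9][c:3]1ccc(-c2cccc(C#N)c2)cc1`. C3 is still part of the same ring, but the atom on it is now C9. N1 stands at the end of the chain with no further neighbour, and the formal charges are gone. The molecule now has two cyano groups, one on each ring.

What must change between these two structures? You can count it off the drawings: two bonds. C3-C9 forms. C3-N1 breaks. C3 is the one atom common to both, and its two partners are the two ends of the same triple bond. That triple bond is drawn on both sides. The two benzene rings, the link between them and the cyano group on the far ring also stand unchanged as drawn. The whole event therefore takes place at C3 and its two partners.

How far have C3-C9 and C3-N1 come at the saddle point, and where does this step stand within its class?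

How far a bond has come means the share that it has made of its change in Wiberg bond order between the path's two ends; energies are electronic, at B3LYP-D3(BJ)/def2-SVP, in the gas phase, counted from the minimum at the reactant end of the path. The step has a barrier of 42.1 kcal/mol and a reaction energy of -19.2 kcal/mol. At the saddle point C3-C9 measures 1.63 Å (bond order 0.69) and C3-N1 measures 1.78 Å (bond order 0.45). The 195 steps of its class, computed alike, have a median of 61% for how far the two forming and breaking bonds have come at the saddle point, and eight of ten lie between 53% and 62%; here it is 61% on the mean: this step lies at that median. Three classes, computed alike and ordered by their median reaction energies, each with that median and, behind it, the median of how far the bonds have come at its saddle points: a 1,3-dipolar cycloaddition of a nitrile imine to an alkyne, 149 steps: -107.9 kcal/mol, 15%; this step's class, 195 steps: -19.3 kcal/mol, 61%; a loss of dihydrogen from a five-membered ring (a 1,4-elimination across the ring), 128 steps: +10.1 kcal/mol, 47%. Within 8 points of the median of this step's class: there lie eight of ten or more of its steps, and so much a next step of the class has to allow for.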